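In this case the forecaster could see the structures, the bonds that change, the level, the medium and what was asked. It could see no energy, no length, no bond order and no charge from the calculation. A discussion of the case therefore has to keep apart what the drawing offers and what only the computed path supplies.

The reaction as drawn is `COc1cc[n:2]cc1.C[S+:6](C)[CH3:7]>>COc1cc[n+:2]([CH3:7])cc1.C[S:6]C`. The step drawn here, read from left to right, is a bimolecular transfer of an alkyl group from an onium salt to an azine. Partner A is `COc1cc[n:2]cc1`, which bears N2, and partner B is `C[S+:6](C)[CH3:7]`, which bears S6 and C7. Partner A has a six-membered ring. A methoxy group stands on the ring carbon opposite N2. Partner B has three methyl groups on a positively charged sulfur, and C7 is the carbon of one of them. N2-C7 forms and C7-S6 breaks, so the formal positive charge stands on S6 on the left of the arrow and on N2 on the right. The products are `COc1cc[n+](C)cc1` and `CSC`.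

The forecaster reasoned that N2 would attack C7 along the line opposite the breaking C7-S6 bond. The forecaster reasoned that the methoxy group would push electron density onto N2 and lower the barrier. The forecaster argued that the neutral sulfide should be a good leaving group. The forecaster assumed that the polar continuum would change little along the path. The forecaster judged that these intrinsic factors should set the height of the barrier above the encounter complex.

The forecaster pictured both N2-C7 and C7-S6 as stretched partial bonds at the transition state. It reasoned that each length should be estimated from that bond's length at its intact end of the path. The forecaster reasoned that the charge would only move from S6 to N2. It judged that the step should be close to thermoneutral or mildly exothermic. It concluded that the transition state should be central.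

The calculation takes up these questions one at a time, beginning with the shape of the path. The path runs in one stage, and its saddle point has a single imaginary frequency of 529i cm-1. The optimised structure has an angle N2-C7-S6 of 179° at the transition state. The breaking bond opens with a C7-S6 distance of 1.81 Å at the reactant end of the path and reaches a C7-S6 distance of 2.29 Å at the transition state. The forecast of 2.30 Å for C7-S6 is 0.01 Å longer than the calculated value and counts as a hit. The forming bond shows an N2-C7 distance of 2.09 Å, on the way to an N2-C7 distance of 1.48 Å at the product end of the path. As for the distance of the forming bond, the blind forecast of 2.10 Å for N2-C7 at the transition state is 0.01 Å longer than the calculated value and counts as a hit.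

Distances are one measure of the saddle point, and electronic structure gives another. The bond orders are of Wiberg's kind, in the IAO basis and the charges are IAO charges, at B3LYP-D3(BJ)/ma-def2-SVP (with p functions on hydrogen). The computed structure has N2-C7 with a bond order of 0.37 at the transition state and C7-S6 with a bond order of 0.52. N2-C7 has covered 38% of the way to its product bond order, and C7-S6 has covered 48% of the way to its product bond order. On average the two forming and breaking bonds stand at 43% of their change in bond order. The motion across the saddle point can be read in the same terms: of the stretching of the two forming and breaking bonds in the imaginary mode, N2-C7 makes up 49%, and of the stretching of the two forming and breaking bonds in the imaginary mode, C7-S6 makes up 51%. The blind forecast that the transition state would be central holds: the saddle point is central.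

The charges on the three reacting atoms can be read in pairs. The calculation pairs S6 with a charge of 0.76 e at the reactant end of the path with S6 with a charge of 0.37 e at the transition state. The carbon in transit pairs C7 with a charge of -0.48 e at the reactant end of the path with C7 with a charge of -0.28 e at the transition state. The ring nitrogen pairs N2 with a charge of -0.35 e at the reactant end of the path with N2 with a charge of -0.19 e at the transition state. Between the two molecules, partner A has given up 0.30 e of charge at the transition state, and partner B has taken up 0.30 e of charge at the transition state.

What remains is the question of energy. Turning to it, the level is B3LYP-D3(BJ)/def2-TZVP//B3LYP-D3(BJ)/ma-def2-SVP (with p functions on hydrogen) in a conductor-like polarizable continuum model of acetonitrile and the energies are given in enthalpy, unless something else is named; a barrier is counted from the complex of the two partners; the geometries were optimised in that medium too. What does the climb cost each of the two partners? The electronic distortion energy of partner A at B3LYP-D3(BJ)/ma-def2-SVP (with p functions on hydrogen) in a conductor-like polarizable continuum model of acetonitrile, 0.4 kcal/mol, is smaller than that of partner B, 25.6 kcal/mol. Against that cost stands an electronic interaction energy of -9.8 kcal/mol between the two distorted partners at the transition state at B3LYP-D3(BJ)/ma-def2-SVP (with p functions on hydrogen) in a conductor-like polarizable continuum model of acetonitrile. The two ends of the path are separated by a -10.3 kcal/mol reaction energy in enthalpy between the minima at the two ends of the path at B3LYP-D3(BJ)/def2-TZVP//B3LYP-D3(BJ)/ma-def2-SVP (with p functions on hydrogen) in a conductor-like polarizable continuum model of acetonitrile. At this level the step is more exothermic than the forecaster expected. How high is the barrier from one functional to the next? Keeping the structures of the saddle point and of the minima on both sides as B3LYP-D3(BJ)/ma-def2-SVP (with p functions on hydrogen) gave them, the barrier in enthalpy above the complex of the two partners in a conductor-like polarizable continuum model of acetonitrile is 17.4 kcal/mol at B3LYP-D3(BJ)/ma-def2-SVP (with p functions on hydrogen), 21.6 kcal/mol at PBE0-D3(BJ)/def2-TZVP, 23.9 kcal/mol at ωB97M-V/def2-TZVP, 24.0 kcal/mol at ωB97X-D/def2-TZVP and 19.2 kcal/mol at B3LYP-D3(BJ)/def2-TZVP. The blind forecast of 21.0 kcal/mol for the barrier in enthalpy above the complex of the two partners at B3LYP-D3(BJ)/def2-TZVP//B3LYP-D3(BJ)/ma-def2-SVP (with p functions on hydrogen) in a conductor-like polarizable continuum model of acetonitrile lies 1.8 kcal/mol over the calculated value and counts as a hit.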